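`[Au+:2]<-1(<-[C:4](c2ccc(C(=O)/C=C/c3cnc4ccccc4n3)cc2[NH2:5])#[C:3]1C)<-[P:1](C(C)C)(C(C)C)C(C)C`

Beside Au2 sit the phosphorus P1 and the alkyne carbons C3 and C4, in the step `[Au+:2]<-1(<-[C:4](c2ccc(C(=O)/C=C/c3cnc4ccccc4n3)cc2[NH2:5])#[C:3]1C)<-[P:1](C(C)C)(C(C)C)C(C)C>>[Au:2]([C:4]1=[C:3](C)[NH2+:5]c2c1ccc(C(/C=C/c1nc3ccccc3nc1)=O)c2)<-[P:1](C(C)C)(C(C)C)C(C)C`. The ligands of Au2 at the start include triisopropylphosphine. C4 carries a benzene ring and C3 a methyl group, and that ring holds the amine N5 on the carbon next to the alkyne and, para to the alkyne, a ketone whose chain runs through an alkene to a quinoxaline. What happens here is the attack of an ortho heteroatom on an aryl alkyne bound to gold. As the drawing has it, C3-N5 forms, and Au2-C3 breaks. The new ring has five members and contains N5, C3, C4 and a pair of benzene carbons. After the step Au2 is bonded to C4 and P1, and C3 carries the methyl group and N5. The neural network potential OrbMol v2 provided both geometries and energies. The whole is a cation with one charge, treated without a counterion.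

The forecaster had the drawing, the kind of step, the method and a note on the starting form, and no number. The forecaster took the phosphine as keeping the metal a soft, single-coordinate acid, with the isopropyl groups too far from the forming bond to add much cost, and supposed that Au2 would slip toward C4 as N5 approached C3. The para ketone was judged to make the alkyne somewhat more electrophilic while only mildly weakening the amine, and the two effects were taken to nearly cancel. The methyl group on C3 seemed to add a little hindrance yet to help carry positive charge. The main cost was placed in geometry, since the five-membered closure forced N5 to attack from a poor angle and bent the tether, and a moderate barrier followed. The final form gained a carbon-nitrogen sigma bond and a strong metal-vinyl bond but left the charge on an anilinium nitrogen that had lost its lone-pair conjugation, in a slightly strained ring, and only modest exothermicity seemed likely. The saddle point was pictured as fairly early to central, with the Au2-C3 distance taken from triangle geometry around an almost formed Au2-C4 bond and an angle a little above a right angle at C4.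

OrbMol v2 aims to copy ωB97M-V/def2-TZVPD, and a small network trained at that level on like steps corrected its electronic energies. The electronic energies hold no zero-point energy. Energies are gas-phase electronic energy, measured from the starting form. On that scale the step climbs over a barrier of 16.0 kcal/mol. The barrier belongs to one starting conformer. For the barrier the forecast came to 15.0 kcal/mol, 1.0 kcal/mol too low. The step ends 5.4 kcal/mol below its start. The guess for the end minus the start, -8.0 kcal/mol, was 2.6 kcal/mol too low. The geometry begins with the forming bond. C3-N5 is 2.33 Å at the transition state and 1.52 Å after the step. The guess of 1.95 Å for C3-N5 at the saddle turned out 0.38 Å too short. Au2-C3 measures 2.72 Å at the transition state, against 2.31 Å before the step and 3.06 Å after the step. The forecast of 2.65 Å for Au2-C3 at the saddle came out 0.07 Å too short. Au2-C4 is 2.29 Å before the step, 2.11 Å at the transition state and 2.07 Å after the step. C4-C3 passes from 1.22 Å through 1.26 Å in the transition state to 1.33 Å. The angle Au2-C4-C3 goes from 75° through 105° at the saddle point to 127°. The angle P1-Au2-C4 is 175° in the transition state and 179° after the step. Before the step Au2-P1 is 2.30 Å, at the transition state 2.31 Å, after the step 2.32 Å. The remaining steps of the cycle were not computed.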